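How far along its path does the saddle point of this step lie, and does the step go with the others of its class?

Start with what sits on the reacting atoms in `[CH:1]#[N+:9][NH-:3].CN(C)C(=O)[C:2](C)=[CH2:7]>>CN(C)C(=O)[C@@:2]1(C)[NH:3][N:9]=[CH:1][CH2:7]1`. The left-hand molecule is a chain of three heavy atoms, read in the order C1, N9, N3. C1 carries one hydrogen and is drawn with a triple bond to N9. N9 stands in the middle with a formal positive charge and bears no substituent of its own. N3 carries one hydrogen and a formal negative charge. The two ends of that chain, C1 and N3, thus bear a hydrogen each and no carbon group.

The partner is an alkene with two unlike ends. C7 is a methylene end with two hydrogens. C2 carries a methyl group and the carbonyl carbon of a dimethylamide group, and both substituents stand on this one alkene carbon. The carbonyl group is therefore directly next to a reacting atom.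

As drawn, from left to right, this step is a 1,3-dipolar cycloaddition of a nitrile imine to an alkene.

Now follow the atoms across the arrow. The drawing pairs C1 with the methylene end: C1-C7 forms. It pairs N3 with the substituted alkene carbon: N3-C2 forms. Those are the two bonds that form. C7-C2, drawn double in the alkene, drops to a single bond. C1-N9, drawn triple on the left, stands as a double bond on the right. The formal charges on N9 and N3 are absent from the product.

Every hydrogen stays on its atom. N3 carries its hydrogen and is now bonded to C2 as well as N9. C1 carries its hydrogen and is now bonded to C7. C7 remains a methylene, placed between C2 and C1. The methyl and dimethylamide groups stay on C2, which ends up with four different neighbours and is drawn as a stereocentre.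

Going round the product from C2 through N3, N9, C1 and C7 and back to C2 gives a five-membered ring. At the saddle point, the reacting atoms form a ring of five atoms.

Energies are electronic, at B3LYP-D3(BJ)/def2-SVP in the gas phase, counted from the complex of the two partners; how far a bond has come means the share made of its change in Wiberg bond order between the path's two ends. This step's barrier is 13.6 kcal/mol and its reaction energy -51.1 kcal/mol. The saddle point in numbers: C1-C7 2.25 Å (bond order 0.32) and N3-C2 2.38 Å (bond order 0.24). At the saddle point the two forming bonds have come 28% of their way on the mean; its class, 273 steps computed alike, has a median of 23%, with eight of ten from 19% to 26%: this step lies over the upper end of that span. These steps split at their median reaction energy, -56.0 kcal/mol: the more downhill half has its saddle points at a median of 22%, the other half at 25%: in this class the bonds have come less far at the saddle points of the more downhill steps; this step is of the less downhill half. Three classes computed alike, in the order of their median reaction energies, each with that median and with the median of how far the bonds have come at its saddle points: this step's class, 273 steps: -56.0 kcal/mol, 23%; a propargyl Claisen-type [3,3]-sigmatropic rearrangement to an allene, 120 steps: -24.9 kcal/mol, 38%; a [2+2] cycloreversion of a beta-lactone to a ketene and a carbonyl compound, 143 steps: +25.4 kcal/mol, 62%. Within 4 points of the median of this step's class: there lie eight of ten or more of its steps, and so much a next step of the class has to allow for; less far the more downhill that next step is.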